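The structures come first: `OC(/[CH:9]=[CH:6]/c1cn(c(=O)[nH]c1=O)[C@H]1[C@H]([C@H](O)[C@@H](CO)O1)O)=O.[CH:8]1=[CH:2]C[CH:3]=[CH:5]1>>O[C@H]1[C@H](O)[C@H](n2cc([C@H:6]3[C@@H:9]([C@@H:2]4[CH:8]=[CH:5][C@H:3]3C4)C(=O)O)c([nH]c2=O)=O)O[C@@H]1CO`. What can be read off them? In the substrate, C9 carries the carboxylic acid group, and C6 carries a six-membered ring with two ring carbonyl groups and a sugar on one ring nitrogen. In the cyclopentadiene, C3, C5, C8 and C2 make up the diene, and a methylene group joins C2 to C3. What has to change? C6-C3 and C9-C2 form. C9-C6 drops to a single bond, as do C3-C5 and C8-C2, while C5-C8 rises to a double bond.

The reaction is a Diels-Alder reaction.

Two things need an answer: the height of the barrier and the lengths of C6-C3 and C9-C2 in the transition structure. The forecaster saw the drawings, the bonds that change, the method and what was asked, but no number. The forecaster reasoned that a diene locked in the reactive shape would pay no penalty and that this would keep the barrier down. It reasoned that the acid group would polarise the alkene and make C6 the electrophilic end. The ring on C6 was thought to push electron density into the vinyl unit, so some of that conjugation should be given up at the transition state. That loss and the size of the ring should raise the barrier somewhat. For the geometry, the forecaster expected the polarisation by the acid to make C6-C3 shorter than C9-C2. The substituent on C6 should hinder that carbon and stabilise developing charge there, which should moderate the difference.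

What does the calculation have to set against this? The source of energies and coordinates is a neural network potential named OrbMol v2. The potential was fitted to ωB97M-V with def2-TZVPD. Energies and geometries both include a correction from a small network taught on related steps at the potential's target DFT level. The zero is the isolated molecules, with gas-phase electronic energy.

What separates the two sides of the step? The computation gives an energy change of -27.4 kcal/mol, between the separate, relaxed molecules of both sides. And how high is the climb? The computed step has a barrier that comes to 13.3 kcal/mol. The blind forecast of 15.0 kcal/mol for the barrier turned out 1.7 kcal/mol too high. One initial conformer underlies the barrier.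

Wiberg bond orders and charges were computed with GFN2-xTB. How far has each bond come at the saddle point? The new bonds show C6-C3 with a bond order of 0.35 in the transition structure and C9-C2 with a bond order of 0.29. The alkene of the substrate has C9-C6 with a bond order of 1.42. Within the diene, the calculation gives C3-C5 with a bond order of 1.44, C5-C8 with a bond order of 1.41 and C8-C2 with a bond order of 1.46.

Last come the lengths, and a length needs a scale. For scale, the optimised structures have C6-C3 at 1.57 Å in the path's last minimum and C9-C2 at 1.56 Å in the path's last minimum. Against that scale stands C6-C3 at 2.14 Å at the transition state. The forecast of 2.15 Å for C6-C3 turned out 0.01 Å too long. The other new bond comes in with C9-C2 of length 2.25 Å at the transition state. The guess of 2.32 Å for C9-C2 was 0.07 Å too long. The carbonyl group on the alkene lies under the diene (endo), and the other approach is not told here.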